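Start with what is drawn: `O=[C:6]([O:7]O)[C:8](O)(O)[OH:2]>>O=[C:6]([OH:2])[C:8](O)(O)[O:7]O`. On the left, C6 carries the carbonyl oxygen and, through O7, a hydroperoxy group. C8 is joined directly to C6 and carries three hydroxyl groups, and O2 is one of them. On the right, O2 sits on C6 as a hydroxyl group, and the hydroperoxy group sits on C8 through O7. What has to change? C8-O7 forms and C6-O2 forms, while C8-O2 breaks and C6-O7 breaks. So two bonds form and two break.

Before any number, what should you expect from these structures? The forecaster pictured both oxygens bridging the bond between the two carbons at once. It reasoned that this exchange would be costly. It argued that two strong carbon-oxygen bonds would be partly broken at once. It also expected the carbonyl at C6 to lose conjugation as C6 turned pyramidal.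

Which breaking bond should run further? The forecaster reasoned that C8-O2 would be the advanced one. It thought the other two hydroxyl groups on C8 would loosen that bond by donating electrons. It assumed that C6 would still be partly a carbonyl carbon. It expected C6 to hold O7 until O2 had come in, and it expected C6-O7 to be the shorter of the two breaking bonds at the saddle point.

Now go to the transition state, where the reacting atoms C6, O7, C8 and O2 form a ring of four atoms. The bond orders are of Wiberg's kind, in the IAO basis and the charges are IAO charges, at B3LYP-D3(BJ)/def2-SVP. How long are the bonds there? The optimised structure has C8-O7 at 1.81 Å and C6-O2 at 2.04 Å and C8-O2 at 1.74 Å and C6-O7 at 2.21 Å at the transition state. Set beside these the starting values of the breaking pair, C8-O2 measuring 1.36 Å at the reactant end of the path and C6-O7 measuring 1.35 Å. The forming pair is heading for C8-O7 measuring 1.40 Å at the product end of the path and C6-O2 measuring 1.35 Å. The blind forecast of 2.05 Å for C8-O2 at the transition state was 0.31 Å too long. And for the partner bond, the forecast of 1.85 Å for C6-O7 was 0.36 Å too short.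

How far has each bond come? C6-O7 has covered 90% of the way to its product bond order, and C8-O2 has covered 52% of the way to its product bond order. On the forming side, C8-O7 has covered 45% of the way to its product bond order, and C6-O2 has covered 22% of the way to its product bond order. The bond order of C8-O2 at the transition state, 0.51, is larger than that of C6-O7, 0.14. The blind forecast that C8-O2 would be further along than C6-O7 at the transition state does not hold: at the transition state, C6-O7 is further along than C8-O2. Along the path C8-O2 lags behind C6-O7, and along the path C6-O2 lags behind C6-O7.

Where on the path are you now? The four forming and breaking bonds have made 52% of their change in bond order on average at the transition state, and the saddle point is central. The path runs in one stage, with a synchronicity of 0.76 at the transition state.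

What of the charge on the two oxygens that swap carbons? Here you have O7 with a charge of -0.14 e at the reactant end of the path, and then O7 with a charge of -0.39 e at the transition state. Alongside stands O2 with a charge of -0.50 e at the reactant end of the path, and then O2 with a charge of -0.65 e at the transition state.

Only now ask about energy. Unless something else is named, an energy here is an electronic energy at ωB97M-V/def2-TZVP on geometries from B3LYP-D3(BJ)/def2-SVP in the gas phase, and a barrier is counted from the minimum at the reactant end of the path. How high is the climb? The calculation gives a barrier of 98.3 kcal/mol in electronic energy above the minimum at the reactant end of the path at ωB97M-V/def2-TZVP//B3LYP-D3(BJ)/def2-SVP in the gas phase. The blind forecast of 48.0 kcal/mol for the barrier in electronic energy above the minimum at the reactant end of the path at ωB97M-V/def2-TZVP//B3LYP-D3(BJ)/def2-SVP in the gas phase was 50.3 kcal/mol too low. And where does the step end? The path finishes with a -2.3 kcal/mol reaction energy in electronic energy between the minima at the two ends of the path at ωB97M-V/def2-TZVP//B3LYP-D3(BJ)/def2-SVP in the gas phase.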